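What does "the barrier" of the step below mean, and how high is it?

In the reaction `Br[c:5]1o[cH:9][cH:7][cH:4]1.O=C1C=C(Br)C(=O)[CH:1]=[CH:3]1>>O=C1C=C(Br)C(=O)[C@@H:1]2[C@H:9]3O[C@:5](Br)([CH:4]=[CH:7]3)[C@H:3]12`, the five-membered ring on the left carries a bromine atom on C5, and C5 is also bonded to the ring oxygen. The other carbon on that oxygen, C9, carries one hydrogen. C4 and C7 stand between C5 and C9, each with one hydrogen. In the six-membered ring on the right, C1 and C3 are joined by a double bond, each carries one hydrogen, and each sits next to a carbonyl carbon. The bromine atom of that ring stands on the other carbon-carbon double bond, which holds neither C1 nor C3.

As drawn, from left to right, this step is a Diels-Alder reaction.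

Two bonds form, C5-C3 and C9-C1. C5-C4 drops to a single bond, C7-C9 drops to a single bond, C3-C1 drops to a single bond, and C4-C7 rises to a double bond. The ring oxygen stays bonded to C5 and C9, and both bromine atoms stay on their carbons. At the transition state the reacting atoms form a ring of six atoms, in the endo arrangement.

The structures leave the energy open. How high does the saddle point stand, from which zero is that height counted, and what do the level of theory and the medium do to the number? One saddle point can be quoted as several numbers, all of them correct.

The setting, unless another is named: electronic energy, ωB97M-V/def2-TZVP//B3LYP-D3(BJ)/def2-SVP, the gas phase, with a barrier measured from the separated molecules. The calculation finds a barrier that comes to 13.5 kcal/mol above the separated molecules, in electronic energy at ωB97M-V/def2-TZVP//B3LYP-D3(BJ)/def2-SVP in the gas phase.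

The two partners also form a complex, a minimum at the reactant end of the path, and this minimum is a starting point of its own. That zero brings a barrier that comes to 21.1 kcal/mol above the complex of the two partners, in electronic energy at ωB97M-V/def2-TZVP//B3LYP-D3(BJ)/def2-SVP in the gas phase. How far apart do the two zeros lie? Counted from the complex of the two partners the barrier in electronic energy at B3LYP-D3(BJ)/def2-SVP in the gas phase is 10.2 kcal/mol higher than counted from the separated molecules. The depth of the complex is no sharp number here: in a double-zeta basis close partners borrow each other's basis functions, and that lowers both the complex and the transition state by a few kcal/mol against the separated molecules.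

The next question concerns the level of theory, with the structures left untouched. With the saddle point and the minima on both sides kept as optimised at B3LYP-D3(BJ)/def2-SVP, the barrier in electronic energy above the separated molecules in the gas phase comes to 11.2 kcal/mol at B3LYP-D3(BJ)/def2-SVP, 22.2 kcal/mol at B3LYP/6-31G(d), 10.1 kcal/mol at B3LYP-D3(BJ)/6-31G(d), 15.1 kcal/mol at B3LYP-D3(BJ)/def2-TZVP and 13.5 kcal/mol at ωB97M-V/def2-TZVP. Each shift can also be read against the level that produced the geometries. In one comparison, in electronic energy in the gas phase, the change from B3LYP-D3(BJ)/def2-SVP to B3LYP/6-31G(d)//B3LYP-D3(BJ)/def2-SVP raises the barrier, counted from the separated molecules, by 11.0 kcal/mol. In a second comparison, in electronic energy in the gas phase, the change from B3LYP-D3(BJ)/def2-SVP to B3LYP-D3(BJ)/6-31G(d)//B3LYP-D3(BJ)/def2-SVP lowers the barrier, counted from the separated molecules, by 1.1 kcal/mol. In the third comparison, in electronic energy in the gas phase, the change from B3LYP-D3(BJ)/def2-SVP to B3LYP-D3(BJ)/def2-TZVP//B3LYP-D3(BJ)/def2-SVP raises the barrier, counted from the separated molecules, by 3.9 kcal/mol.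

What remains is the medium, and three continuum models are on hand. In the first, the barrier, counted from the separated molecules, moves by 0.6 kcal/mol on the way from the gas phase into the SMD (solvation model based on density) continuum model of acetonitrile, at B3LYP-D3(BJ)/def2-SVP, in electronic energy: the two values count as about the same. In the second, the barrier, counted from the separated molecules, moves by 0.6 kcal/mol on the way from the gas phase into a conductor-like polarizable continuum model of toluene, at B3LYP-D3(BJ)/def2-SVP, in electronic energy: the two values count as about the same. In the third, the barrier, counted from the separated molecules, moves by 0.4 kcal/mol on the way from the gas phase into the SMD (solvation model based on density) continuum model of toluene, at B3LYP-D3(BJ)/def2-SVP, in electronic energy: the two values count as about the same.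

Where does the step lead once both new bonds stand? The step has a 1.9 kcal/mol reaction energy between the minima at the two ends of the path, in electronic energy at B3LYP-D3(BJ)/def2-SVP in the gas phase. The path shows a -5.9 kcal/mol reaction energy between the minima at the two ends of the path, in electronic energy at ωB97M-V/def2-TZVP//B3LYP-D3(BJ)/def2-SVP in the gas phase.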